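On the left of `CC[C:3]#[CH:2].Cl[B:8](Cl)[Cl:6]>>CC/[C:3](=[CH:2]/[B:8](Cl)Cl)[Cl:6]`, C2 carries a single hydrogen and C3 carries an ethyl group, and these two carbons share the triple bond. B8 carries three chlorine atoms, and Cl6 is one of them. Partner A is `[CH:2]#[C:3]CC`, which bears C2 and C3, and partner B is `Cl[B:8](Cl)[Cl:6]`, which bears Cl6 and B8.

The step drawn here, read from left to right, is a haloboration of an alkyne, boron and the halogen adding to one side over four centres.

Which bonds have to change? Two bonds form, C2-B8 and C3-Cl6, and one breaks, B8-Cl6. The other two chlorine atoms stay on B8, the ethyl group stays on C3 and the hydrogen stays on C2. The triple bond C2-C3 of the left side is drawn as a double bond on the right. This leaves several questions open. Does boron reach C2 at the same pace as chlorine reaches C3? How much of the old boron-chlorine bond is still there at the saddle point? Which way does charge run between the partners?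

What does the saddle point look like? The optimised structure has lengths of 1.66 Å for C2-B8 and 2.49 Å for C3-Cl6 and 1.96 Å for B8-Cl6 at the transition state. The two new bonds finish with a C2-B8 distance of 1.54 Å at the product end of the path and a C3-Cl6 distance of 1.75 Å. The bond that breaks starts from a B8-Cl6 distance of 1.76 Å at the reactant end of the path.

Lengths alone leave the progress of each bond open, and bond orders give a second view. Here charges are IAO charges and bond orders are Wiberg bond orders in the IAO basis, at B3LYP-D3(BJ)/def2-SVP. How far has each bond come at the saddle point? C2-B8 has covered 68% of the way to its product bond order at the transition state. C3-Cl6 has covered 22% of the way to its product bond order. B8-Cl6 has covered 36% of the way to its product bond order. Set side by side, the two bonds to the migrating chlorine and the bond to boron give this result: at the transition state, C3-Cl6 is less advanced than C2-B8, and at the transition state, B8-Cl6 is less advanced than C2-B8. The old multiple bond shows a bond order of 2.11 for C2-C3 at the transition state.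

Where does this structure lie between the two ends? On average the three forming and breaking bonds stand at 42% of their change in bond order, and this is a central transition state. The calculation assigns it a synchronicity of 0.69 at the transition state.

Which partner gives electrons to the other? Two pairings of frontier orbitals are open, and the gap from the HOMO of partner B to the LUMO of partner A at B3LYP-D3(BJ)/def2-SVP, 9.6 eV, is larger than the gap from the HOMO of partner A to the LUMO of partner B at B3LYP-D3(BJ)/def2-SVP, 5.8 eV. The charges settle the direction: partner A has given up 0.38 e of charge at the transition state, and partner B has taken up 0.38 e of charge at the transition state. On the atoms, C3 shows a charge of -0.02 e on C3 at the reactant end of the path and a charge of 0.23 e on C3 at the transition state. The migrating chlorine, Cl6, shows a charge of -0.04 e on Cl6 at the reactant end of the path and a charge of -0.19 e on Cl6 at the transition state.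

How high is the climb to this structure? Unless something else is named, an energy here is an electronic energy at ωB97M-V/def2-TZVP on geometries from B3LYP-D3(BJ)/def2-SVP in the gas phase and a barrier is counted from the complex of the two partners. The calculation gives a barrier of 15.4 kcal/mol above the complex of the two partners, in electronic energy at ωB97M-V/def2-TZVP//B3LYP-D3(BJ)/def2-SVP in the gas phase.

Where does the step end? Its far side comes out at a reaction energy that comes to -15.6 kcal/mol between the minima at the two ends of the path, in electronic energy at ωB97M-V/def2-TZVP//B3LYP-D3(BJ)/def2-SVP in the gas phase.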